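The groups at the reacting atoms can be taken straight from the drawing: `CC(=O)[N-:9]/[N+:1](C)=[N:7]/C.COC[CH:8]=[CH2:6]>>COC[C@@H:8]1[N:9](C(C)=O)[N:1](C)[N:7](C)[CH2:6]1`. As drawn, from left to right, this step is a 1,3-dipolar cycloaddition of an azimine to an alkene.

In the azimine, three nitrogens stand in a chain. N9 at one end carries the acetyl group and the formal negative charge, with the carbonyl carbon bonded directly to it. N1 in the middle carries a methyl group and the formal positive charge. N7 at the other end carries a methyl group of its own and is drawn with a double bond to N1. The alkene partner is allyl methyl ether. Its C8 is the inner alkene carbon: it bears one hydrogen and a methoxymethyl group, whose oxygen stands one carbon away from C8. Its C6 is the methylene end, with two hydrogens and no other group.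

Two bonds form in this step, each between an end of the nitrogen chain and an alkene carbon. N7-C6 is a new bond that joins the methyl-bearing nitrogen to the methylene end. N9-C8 is a new bond that joins the acetyl-bearing nitrogen to the carbon with the side chain. C6-C8 drops to a single bond, and N7-N1 drops to a single bond. At the saddle point the reacting atoms form a ring of five atoms, and the transition state is exo.

The product is a saturated five-membered ring of three nitrogens and two carbons, with both formal charges gone. C8 is now a stereocentre, drawn with one defined configuration, and C6 is a ring methylene.

On geometries from B3LYP-D3(BJ)/def2-SVP throughout: electronic energies in the gas phase, with barriers from the separated molecules. At B3LYP-D3(BJ)/def2-SVP this step's barrier is 5.6 kcal/mol, at B3LYP-D3(BJ)/def2-TZVP 12.0 kcal/mol: a move by +6.4 kcal/mol. Among the 154 steps of its class computed alike the median move is +6.4 kcal/mol; between +4.5 kcal/mol and +7.8 kcal/mol lie eight of ten: this step lies inside that span. What to allow for on a next step of this class computed alike: 1.9 kcal/mol around the barrier at B3LYP-D3(BJ)/def2-SVP with the class's median added, as in eight of ten or more of these steps. Held against this step: the sum, 12.0 kcal/mol, lies 0.0 kcal/mol from the barrier at B3LYP-D3(BJ)/def2-TZVP, 12.0 kcal/mol: inside the allowance.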